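What happens in the step `CN1[CH2:9][C:5](c2cc(F)cc(F)c2)=[C:6](C)[CH2:8]1>>Cn1[cH:9][c:5](-c2cc(F)cc(F)c2)[c:6](C)[cH:8]1.[H][H]`, and how high is its barrier?

Start with the ring of the reactant. It has five members: one nitrogen, which carries a methyl group, and four carbons. C9 and C8 are the two methylene carbons, and each is bonded to that nitrogen. C9 carries H9 and one further hydrogen; C8 carries H8 and one further hydrogen. Next to C9 stands C5, which bears the difluorophenyl group, a benzene ring with two fluorine atoms on it. Next to C8 stands C6, which bears a methyl group. C5 and C6 share the one double bond of the ring as drawn.

Now the right-hand side. The product ring keeps all five ring atoms and all three substituents, but H8 and H9 have left it as one molecule of dihydrogen. The ring is now a pyrrole. So two bonds break, H9-C9 and C8-H8, and one bond forms, H9-H8. C9 and C8 each keep one hydrogen, and each ends as a ring carbon with a single hydrogen on it. C5 and C6 hold no hydrogen on either side, and each keeps its substituent. C9-C5 rises to a double bond, C6-C8 rises to a double bond, and C5-C6 drops to a single bond. The reactant ring thus holds one carbon-carbon double bond and the product ring holds two. The nitrogen has three single bonds on both sides as drawn, and no species carries a formal charge.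

How high, then, is the barrier to this step?

No structure was relaxed in a solvent: each number there rests on single points at the gas-phase geometries and is set against the gas phase; energies are electronic, at B3LYP-D3(BJ)/def2-SVP, the barrier counted from the minimum at the reactant end of the path; 0.5 kcal/mol or less counts as about the same. The calculation finds a barrier of 45.5 kcal/mol in the gas phase for this step. For acetonitrile, the conductor-like model lowers the barrier by 1.0 kcal/mol; SMD lowers it by 0.8 kcal/mol. For toluene, the conductor-like model lowers the barrier by 0.5 kcal/mol; SMD lowers it by 0.1 kcal/mol: both count as about the same as in the gas phase. Between the two solvents in the conductor-like model the barrier differs by 0.5 kcal/mol, which counts as about the same. By charge is meant the IAO charge. The named atoms are the methylene carbons C9 and C8 with H9 and H8 on them, and C5 and C6 of the drawn double bond; at these atoms H9-C9 and C8-H8 break, H9-H8 forms, C9-C5 and C6-C8 rise to double bonds, and C5-C6 drops to a single bond. At the transition state the named atoms bear 0.23 e less charge, signs aside, than at the reactant end of the path. Take 100 steps computed alike whose named atoms bear over 0.10 e less charge, signs aside, at the transition state: acetonitrile in the conductor-like model lowers the barrier in 31 of them, leaves it about the same in 35 and raises it in 34; this step is among the 31 with the lower barrier; in SMD acetonitrile lowers this step's barrier.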